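Consider first what the drawn structures show. The first partner, `C1CC1[N+:9](=[CH2:1])[O-:5]`, carries a cyclopropyl ring on its positively charged nitrogen N9; on one side of N9 stands an unsubstituted methylene carbon, C1, joined to it by a double bond, and on the other side the negatively charged oxygen O5. The second partner, `C[C:8]#[CH:3]`, is an alkyne with a methyl group on C8 and a lone hydrogen on C3. In the product, `C[C:8]1=[CH:3][CH2:1][N:9](C2CC2)[O:5]1`, these atoms are joined in a ring of five members, in which the methyl group sits on the carbon next to oxygen and the cyclopropyl group remains on nitrogen.

Two bonds form: C1-C3 is a new bond between the methylene carbon and the hydrogen-bearing alkyne carbon, and O5-C8 is a new bond between the oxygen and the methyl-bearing carbon. C1-N9 drops to a single bond. The triple bond of the alkyne is drawn as a double bond in the product. The reacting atoms at the transition state form a ring of five atoms.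

Three questions are open. Where along the path does the transition state lie? Do the bonds change in one sweep or in separate episodes? How high is the barrier?

Two conventions are needed for what comes next: by bond order is meant the Wiberg bond order in the IAO basis, and energies are given in electronic energy at B3LYP-D3(BJ)/def2-SVP in the gas phase, unless something else is named, and a barrier is counted from the complex of the two partners.

The reactant end of the path is the place to look at the two gaps that are to close, from C1 to C3 and from O5 to C8. In the calculation, 3% into the stretch of the path in which the bonds change, the electronic energy at B3LYP-D3(BJ)/def2-SVP in the gas phase stands at 6.8 kcal/mol above the complex of the two partners; C1-C3 is 2.63 Å long (bond order 0.06), O5-C8 is 2.54 Å long (0.05).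

The next thing to look for is the position of the saddle point. The computed path shows that the transition state comes at 39% of the stretch of the path in which the bonds change, and judged by how far the bond changes have come, the transition state is early. As for the course of the changes, along the path the bonds change in one stage. Each of the two new bonds has its own midpoint on the path: C1-C3 reaches half of its change at 46% of the stretch of the path in which the bonds change, while O5-C8 reaches half of its change at 59% of that stretch.

The height of the saddle point comes out as a barrier of 15.7 kcal/mol in electronic energy above the complex of the two partners at B3LYP-D3(BJ)/def2-SVP in the gas phase. A single-point energy on the same geometries yields a barrier of 18.7 kcal/mol in electronic energy above the complex of the two partners at ωB97M-V/def2-TZVP//B3LYP-D3(BJ)/def2-SVP in the gas phase.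

What remains is the product side of the path, where the same two contacts and the energy are to be inspected once again. There, 75% into the stretch of the path in which the bonds change, the electronic energy at B3LYP-D3(BJ)/def2-SVP in the gas phase stands at 7.8 kcal/mol below the complex of the two partners; C1-C3 is 1.66 Å long (bond order 0.88), O5-C8 is 1.82 Å long (0.69).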